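Faced with `CC(=O)OCc1ccc[n:4][c:5]1[N:8]=[N+:1]=[N-:7]>>CC(=O)OCc1ccc[n:4]2[c:5]1[n:8][n:1][n:7]2`, the forecaster thought of the lone pair on the ring nitrogen N4 and of the terminal azide nitrogen N7. As drawn, from left to right, this step is an azide-tetrazole ring closure.

In the reactant, the azide is a chain of three nitrogens, N8, N1 and N7, drawn with formal charges on N1 and N7. This chain stands on C5, and C5 is a ring neighbour of N4. The acetoxymethyl group stands on the other ring neighbour of C5. As drawn, the N4-N7 bond forms and no bond breaks. The product has a five-membered ring fused to the six-membered pyridine ring.

The forecaster pictured the azide group rotating toward N4 until N7 came within reach of that lone pair. It reasoned that closures of azides onto a neighbouring ring nitrogen should go readily near room temperature, and it inferred a barrier of matching height from that. The acetoxymethyl group was expected to shift this barrier marginally at most, since it would sit remote from the reacting pair. Any shift should be upward, through reduced donation from N4. At the transition state the azide chain should have bent, and N4-N7 should still be long. The linear azide of the reactant would be distorted only in part. The forecaster judged the closure to be exergonic, which should place the transition state before the midpoint. It argued that the bending and reorganization required would keep the transition state from being strongly early. The forecaster concluded that the transition state would be central.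

Turning to the calculation, energies are given in free energy (low modes after Grimme, 1 atm) at ωB97M-V/def2-TZVP//B3LYP-D3(BJ)/def2-SVP in the gas phase, unless something else is named, and a barrier is counted from the minimum at the reactant end of the path. The path runs in one stage, and the transition state on it has a single imaginary frequency of 267i cm-1. The closure faces a 19.5 kcal/mol barrier in free energy (low modes after Grimme, 1 atm) above the minimum at the reactant end of the path at ωB97M-V/def2-TZVP//B3LYP-D3(BJ)/def2-SVP in the gas phase. The blind forecast of 22.0 kcal/mol for the barrier in free energy (low modes after Grimme, 1 atm) above the minimum at the reactant end of the path at ωB97M-V/def2-TZVP//B3LYP-D3(BJ)/def2-SVP in the gas phase lies 2.5 kcal/mol over the calculated value. For the whole step the calculation puts down a -3.5 kcal/mol reaction energy in free energy (low modes after Grimme, 1 atm) between the minima at the two ends of the path at ωB97M-V/def2-TZVP//B3LYP-D3(BJ)/def2-SVP in the gas phase.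

Next comes the geometry of the new bond. The optimised transition state has an N4-N7 distance of 1.99 Å at the transition state. The forecast of 2.00 Å for N4-N7 is 0.01 Å longer than the calculated value and counts as a hit. The finished ring closes this pair to an N4-N7 distance of 1.35 Å at the product end of the path.

The electrons of the reacting atoms come next. By bond order is meant the Wiberg bond order in the IAO basis, by charge the IAO charge, at B3LYP-D3(BJ)/def2-SVP. On the ring side, the charges run from N4 with a charge of -0.31 e at the reactant end of the path to N4 with a charge of -0.18 e at the transition state. On the azide side, they run from N7 with a charge of -0.13 e at the reactant end of the path to N7 with a charge of -0.07 e at the transition state. Turning to the bonds themselves, the transition state carries a bond order of 0.44 for N4-N7, a bond order of 1.17 for C5-N8 and a bond order of 2.10 for N1-N7. N4-N7 has covered 36% of the way to its product bond order. As for its position on the path, the blind forecast that the transition state would be central does not hold: this is an early transition state.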